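`O=[c:1]1[o:7][c:4](-c2cc(F)cc(F)c2)[n:3][s:2]1`

Look at what hangs on the ring before anything else. C4 carries an aryl group, a phenyl ring with a fluorine atom on each of the two positions meta to the link. C1 carries a carbonyl oxygen outside the ring. Next to C4 stand O7 and N3, and next to C1 stand O7 and S2. N3 and S2 carry no substituent at all, and no ring atom bears a hydrogen.

Here is the reaction as drawn, with its atoms labelled: `O=[c:1]1[o:7][c:4](-c2cc(F)cc(F)c2)[n:3][s:2]1>>O=[C:1]=[O:7].Fc1cc(F)cc([C:4]#[N+:3][S-:2])c1`

The step drawn here, read from left to right, is a loss of carbon dioxide from a 1,3,4-oxathiazol-2-one to a nitrile sulfide.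

The starting material is a single five-membered ring. Read round it, the ring runs from the carbonyl carbon C1 to S2, from S2 to N3, from N3 to C4, from C4 to O7 and from O7 back to C1. O7 is therefore the bridge between the two ring carbons.

Two bonds break: C4-O7 and S2-C1. These two cuts open the ring and split it into two fragments. C1 and O7 leave with the carbonyl oxygen, while S2, N3 and C4 stay with the aryl group. The nitrogen-sulfur bond stays in place, and no new bond joins atoms that were apart in the ring.

C1-O7 rises to a double bond, so C1 now bears two double bonds to oxygen. C4-N3 rises to a triple bond, and the aryl group is the one other neighbour of C4. The product chain ends in sulfur: N3 now bears a formal positive charge and S2 a formal negative charge.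

Electronic energies in the gas phase, barriers from the reactant at its lowest located minimum; both levels on geometries from B3LYP-D3(BJ)/def2-SVP.

Between M06-2X/def2-TZVP and ωB97M-V/def2-TZVP this step's barrier moves by +1.2 kcal/mol: from 42.1 kcal/mol to 43.3 kcal/mol.

Among the 170 steps of its class computed alike the median move is +1.1 kcal/mol; between +0.7 kcal/mol and +1.2 kcal/mol lie eight of ten: this step lies at the upper edge of that span.

For a next step of this class computed alike: add the class's median to the barrier at M06-2X/def2-TZVP and allow for 0.4 kcal/mol: in eight of ten or more of these steps the sum lay that near the barrier at ωB97M-V/def2-TZVP.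

For this step the sum is 43.2 kcal/mol and the barrier at ωB97M-V/def2-TZVP 43.3 kcal/mol: 0.1 kcal/mol apart, within the allowance; with nothing added the two barriers lie 1.2 kcal/mol apart; this step is itself among the 170 steps counted.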